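`[CH3:3][n:9]1c(=O)c2c([cH:2][c:10]1-[c:8]1[c:6](ccc[cH:7]1)[O:5]COC)cc(cc2)C`

Start with the groups that flank the bond C8-C10 in this molecule: `[CH3:3][n:9]1c(=O)c2c([cH:2][c:10]1-[c:8]1[c:6](ccc[cH:7]1)[O:5]COC)cc(cc2)C`. Next to the axis, C6 bears an ether oxygen, C7 bears a hydrogen, N9 bears a methyl group and C2 bears a hydrogen. Follow that oxygen outward and you find O5 joined to a methylene carbon, which carries another ether oxygen and then a methyl group, a methoxymethyl ether on the benzene ring. Now cross the axis. C10 belongs to an isoquinolinone: N9 sits in its ring beside a carbonyl carbon, and a fused benzene ring holds a methyl group of its own. The source of both energies and geometries is a neural network potential, OrbMol v2. What can move here? No bond forms or breaks, and start and end are drawn alike. The turn that matters is the rotation about C8-C10, which carries the whole benzene ring against the whole isoquinolinone. The motion is the passage of two linked aromatic rings through one plane. Which atoms must then get past each other? Going through the plane brings C6 past C2 and C7 past N9. The drawing leaves you with some open questions: how far apart do the ring faces sit at rest, how tight do the passing contacts get, does the frame around the axis give way, and what does the passage cost? Take the shape first. In the first minimum the twist about C8-C10 is about 65°, at the transition state 16°, in the second minimum about 65°. At the saddle point the dihedral angle C6-C8-C10-N9 comes to 159°. How tight are the contacts? At the transition state, where C6 meets C2, O5···H2 is down to 2.00 Å. Where C7 passes N9, H7···H3 closes to 1.91 Å in the transition structure. Does the frame respond? C8-C10 moves from 1.49 Å through 1.51 Å at the saddle point to 1.49 Å. In the first minimum the angle C8-C10-N9 is 119°, at the transition state 121°, in the second minimum 119°. What, then, does the passage cost? The measure is gas-phase electronic energy, from the starting minimum. The path climbs to a saddle point 19.8 kcal/mol above the start. The path started from one starting conformer. And how does the end compare with the start? The end minus the start comes to 0.3 kcal/mol, and the two count as level. The potential imitates ωB97M-V with def2-TZVPD. Keep in view which route you have walked here. Only this passage was computed, not the one that brings C6 past N9.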